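Five reacting atoms form the ring at the saddle point, and the labelled reaction picks them out: `N#Cc1ccc([N:7]=[N+:4]=[N-:5])cc1.C/[CH:3]=[CH:9]/CC#N>>C[C@H:3]1[N:5]=[N:4][N:7](c2ccc(C#N)cc2)[C@@H:9]1CC#N`. The ring atoms are N7, N4, N5, C3 and C9. As drawn, from left to right, this step is a 1,3-dipolar cycloaddition of an azide to an alkene.

Reading the left side: N7 carries the benzene ring with the cyano group opposite it, N4 is the middle atom of the chain with a formal plus charge, and N5 is the end atom with a formal minus charge. In the other molecule C3 and C9 are joined by a double bond. C3 carries the methyl group, and C9 carries a methylene group with its own cyano group. Reading the right side: N7-C9 forms and N5-C3 forms, so two new bonds close a five-membered ring. N7-N4 drops to a single bond. C9-C3 drops to a single bond. The drawn product has no formal charges on N4 and N5.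

The saddle point and the minima on both sides were optimised at B3LYP-D3(BJ)/def2-SVP in gas phase. Every other level here is a single point on those same structures. How high is the barrier at each level? How far does the number differ from one level to the next? And what reaction energy goes with each?

Unless something else is named, an energy here is an electronic energy at B3LYP-D3(BJ)/def2-SVP in the gas phase and a barrier is counted from the separated molecules.

Shifts come before barriers in these notes. I take the single points one functional at a time, with the two basis sets of the same functional next to each other. For this azide and alkene pair, going from B3LYP-D3(BJ)/def2-SVP to M06-2X/6-31G(d)//B3LYP-D3(BJ)/def2-SVP, in electronic energy in the gas phase, raises the barrier, counted from the separated molecules, by 3.3 kcal/mol. Staying with that functional, with the other basis set, going from B3LYP-D3(BJ)/def2-SVP to M06-2X/def2-TZVP//B3LYP-D3(BJ)/def2-SVP, in electronic energy in the gas phase, raises the barrier, counted from the separated molecules, by 9.2 kcal/mol. Then, with the remaining functional, going from B3LYP-D3(BJ)/def2-SVP to ωB97X-D/def2-SVP//B3LYP-D3(BJ)/def2-SVP, in electronic energy in the gas phase, raises the barrier, counted from the separated molecules, by 4.4 kcal/mol.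

Now the heights themselves, in the same order, with the geometry's own level at the head. The step starts from a 13.0 kcal/mol barrier at B3LYP-D3(BJ)/def2-SVP in the gas phase, in electronic energy, above the separated molecules. The opening single point comes to a 16.3 kcal/mol barrier at M06-2X/6-31G(d)//B3LYP-D3(BJ)/def2-SVP in the gas phase, in electronic energy, above the separated molecules. The next one stands at a 22.2 kcal/mol barrier at M06-2X/def2-TZVP//B3LYP-D3(BJ)/def2-SVP in the gas phase, in electronic energy, above the separated molecules. The remaining one gives a 17.4 kcal/mol barrier at ωB97X-D/def2-SVP//B3LYP-D3(BJ)/def2-SVP in the gas phase, in electronic energy, above the separated molecules.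

Last come the two ends of the step, the product with its five-membered ring set against the azide and the alkene, again in the same order of levels. The geometry's own level has a -28.8 kcal/mol reaction energy at B3LYP-D3(BJ)/def2-SVP in the gas phase, in electronic energy, between the separate, relaxed molecules of the two sides. Next stands a -35.8 kcal/mol reaction energy at M06-2X/6-31G(d)//B3LYP-D3(BJ)/def2-SVP in the gas phase, in electronic energy, between the separate, relaxed molecules of the two sides. Then comes a -28.3 kcal/mol reaction energy at M06-2X/def2-TZVP//B3LYP-D3(BJ)/def2-SVP in the gas phase, in electronic energy, between the separate, relaxed molecules of the two sides. The remaining single point has a -35.7 kcal/mol reaction energy at ωB97X-D/def2-SVP//B3LYP-D3(BJ)/def2-SVP in the gas phase, in electronic energy, between the separate, relaxed molecules of the two sides.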